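Two bonds have to be made in `Fc1ccc([N:5]=[N+:7]=[N-:3])cc1.O=C1NC(=O)[CH:1]=[CH:4]1>>O=C1NC(=O)[C@H:1]2[N:3]=[N:7][N:5](c3ccc(F)cc3)[C@@H:4]12`: N5-C4 and N3-C1. Of the bonds as drawn, none breaks outright; C4-C1 drops to a single bond, and so does N5-N7. N5 carries the fluorinated aryl ring. C1 and C4 belong to a ring of five atoms that also holds two carbonyl carbons and a nitrogen. The product has a new ring of five atoms, made up of C1, N3, N7, N5 and C4.

As drawn, from left to right, this step is a 1,3-dipolar cycloaddition of an azide to an alkene.

What has to be known before a barrier for this step means anything? The level behind it, to begin with. The saddle point and the minima on both sides were optimised at B3LYP-D3(BJ)/def2-SVP in the gas phase, and at that saddle point the reacting atoms form a ring of five atoms. Every other level here is a single point on those geometries. So two questions stand open. How high is the barrier at the geometry's own level, and how far does the number differ at each of the others?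

The setting, unless another is named: electronic energy, B3LYP-D3(BJ)/def2-SVP, the gas phase, with a barrier measured from the separated molecules. The calculation arrives at a barrier of 9.6 kcal/mol at B3LYP-D3(BJ)/def2-SVP in the gas phase, in electronic energy, above the separated molecules. For the step as a whole it has a reaction energy of -27.0 kcal/mol at B3LYP-D3(BJ)/def2-SVP in the gas phase, in electronic energy, between the separate, relaxed molecules of the two sides.

How much of that survives a change of level? Keep the basis set and take B3LYP/def2-SVP. This brings a barrier of 18.2 kcal/mol at B3LYP/def2-SVP//B3LYP-D3(BJ)/def2-SVP in the gas phase, in electronic energy, above the separated molecules, beside a reaction energy of -19.2 kcal/mol at B3LYP/def2-SVP//B3LYP-D3(BJ)/def2-SVP in the gas phase, in electronic energy, between the separate, relaxed molecules of the two sides. With B3LYP-D3(BJ)/def2-SVP as the reference, B3LYP/def2-SVP//B3LYP-D3(BJ)/def2-SVP gives a barrier, counted from the separated molecules, that is 8.6 kcal/mol higher, in electronic energy in the gas phase.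

And the basis set? Now it alone is changed, to B3LYP-D3(BJ)/def2-TZVP. The saddle point then stands at a barrier of 13.8 kcal/mol at B3LYP-D3(BJ)/def2-TZVP//B3LYP-D3(BJ)/def2-SVP in the gas phase, in electronic energy, above the separated molecules, and the two sides are separated by a reaction energy of -19.5 kcal/mol at B3LYP-D3(BJ)/def2-TZVP//B3LYP-D3(BJ)/def2-SVP in the gas phase, in electronic energy, between the separate, relaxed molecules of the two sides. With B3LYP-D3(BJ)/def2-SVP as the reference, B3LYP-D3(BJ)/def2-TZVP//B3LYP-D3(BJ)/def2-SVP gives a barrier, counted from the separated molecules, that is 4.2 kcal/mol higher, in electronic energy in the gas phase.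

One check remains, with functional and basis set both changed. Here the calculation has a barrier of 15.2 kcal/mol at ωB97X-D/6-311+G(d,p)//B3LYP-D3(BJ)/def2-SVP in the gas phase, in electronic energy, above the separated molecules. The step comes out with a reaction energy of -29.2 kcal/mol at ωB97X-D/6-311+G(d,p)//B3LYP-D3(BJ)/def2-SVP in the gas phase, in electronic energy, between the separate, relaxed molecules of the two sides. With B3LYP-D3(BJ)/def2-SVP as the reference, ωB97X-D/6-311+G(d,p)//B3LYP-D3(BJ)/def2-SVP gives a barrier, counted from the separated molecules, that is 5.6 kcal/mol higher, in electronic energy in the gas phase.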